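A: Start with what sits on the ring of `CC(C)O[C:9]1=[CH:2][C@H:7](C)[S:6](=O)(=O)[CH2:5]1`. The ring has five members. S6 carries two oxygens and is bonded to C5 and C7. C7 bears a methyl group and one hydrogen, and C5 is a methylene carbon with two hydrogens. C9 bears the isopropoxy group through its oxygen and is double-bonded to C2, which carries one hydrogen. C5 is also joined to C9, and C7 is also joined to C2.

B: So the sulfur sits between the two saturated carbons, and the isopropoxy group stands on one end of the double bond. What does the step do with that ring?

A: Written out, the step is `CC(C)O[C:9]1=[CH:2][C@H:7](C)[S:6](=O)(=O)[CH2:5]1>>CC(C)O[C:9](/[CH:2]=[CH:7]/C)=[CH2:5].O=[S:6]=O`. As drawn, from left to right, this step is a cheletropic loss of sulfur dioxide from a 3-sulfolene to a diene.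

B: Which bonds does that touch?

A: C7-S6 breaks and C5-S6 breaks, so S6 leaves with both its oxygens. C7-C2 rises to a double bond, C9-C5 rises to a double bond, and C2-C9 drops to a single bond. The two drawn products are `C=C(/C=C/C)OC(C)C` and `O=S=O`.

B: What would one have said from these drawings alone, with no calculation at hand?

A: The two breaking bonds sit on different carbons. The forecaster reasoned that the methine carbon C7 would hold its bond to sulfur less tightly than the methylene carbon C5. It reasoned that the methyl group would stabilize any partial radical character at C7, which the hydrogens at C5 could do less well. The forecaster expected C7-S6 to lengthen ahead of C5-S6.

B: As two separate events?

A: The forecaster pictured both bonds breaking in one concerted event, with no intermediate and no hidden second stage.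

B: And the position of the transition state?

A: The forecaster judged this loss of a small stable molecule to be close to thermoneutral, and it expected a transition state midway between ring and diene.

B: How high did it go for the barrier?

A: The forecaster reasoned that rings of this kind would need considerable heating to lose sulfur dioxide, and it inferred its barrier from that. It expected the isopropoxy and methyl groups to trim that barrier slightly.

B: Then let us follow the path. What are the terms?

A: What follows is electronic energy at B3LYP-D3(BJ)/def2-SVP in the gas phase wherever nothing else is named, with each barrier counted from the minimum at the reactant end of the path. By bond order is meant the Wiberg bond order in the IAO basis, by charge the IAO charge.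

B: What do we watch in the molecule?

A: The two bonds to S6 are the ones to watch. 2% into the stretch of the path in which the bonds change, the electronic energy at B3LYP-D3(BJ)/def2-SVP in the gas phase stands at 5.4 kcal/mol above the minimum at the reactant end of the path; C7-S6 is 1.92 Å long (bond order 0.68), C5-S6 is 1.85 Å long (0.72).

B: Where does the transition state lie, and how high is it?

A: The transition state comes at 50% of the stretch of the path in which the bonds change. The calculation gives a 15.9 kcal/mol barrier in electronic energy above the minimum at the reactant end of the path at B3LYP-D3(BJ)/def2-SVP in the gas phase. Beside it stands a 28.8 kcal/mol barrier in electronic energy above the minimum at the reactant end of the path at ωB97M-V/def2-TZVP//B3LYP-D3(BJ)/def2-SVP in the gas phase. On the height, the blind forecast of 31.0 kcal/mol for the barrier in electronic energy above the minimum at the reactant end of the path at B3LYP-D3(BJ)/def2-SVP in the gas phase lies 15.1 kcal/mol over the calculated value. The blind forecast that the transition state would be central holds: judged by how far the bond changes have come, the transition state is central.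

B: Do the two bonds to sulfur change together or one after the other?

A: C7-S6 is half changed at 45% of the stretch of the path in which the bonds change, and C5-S6 is half changed at 62% of that stretch. C7-S6 is further along than C5-S6 at the transition state. As for the sequence, the blind forecast that C7-S6 would change before C5-S6 along the path has the numbers leaning its way: they put C7-S6 ahead, though not by enough on every measure for a firm call.

B: And the overall form of the path?

A: The forecast that the path would run in one stage holds: along the path the bonds change in one stage.

B: What is left of the two bonds to sulfur towards the close of that stretch?

A: 97% into the stretch of the path in which the bonds change, the electronic energy at B3LYP-D3(BJ)/def2-SVP in the gas phase stands at 5.4 kcal/mol above the minimum at the reactant end of the path; C7-S6 is 2.87 Å long (bond order 0.04), C5-S6 is 2.58 Å long (0.15). The point at 97% of that stretch is not the path's end: its energy stands 8.3 kcal/mol above the minimum at the product end of the path. Next comes a reaction energy in electronic energy between the minima at the two ends of the path at B3LYP-D3(BJ)/def2-SVP in the gas phase that comes to -2.9 kcal/mol. This step's reaction energy is better taken from ωB97M-V/def2-TZVP, which on the same geometries gives +10.7 kcal/mol. In electronic energy the step is therefore uphill, not downhill.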